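`[CH:5]#[N+:9][O-:2].C/[N:4]=[CH:1]/CC(F)(F)F>>C[N:4]1[CH:5]=[N:9][O:2][C@@H:1]1CC(F)(F)F`

`FC(F)(F)[C:5]#[N+:9][O-:2].C/[N:4]=[CH:1]/CC(F)(F)F>>C[N:4]1[C:5](C(F)(F)F)=[N:9][O:2][C@H:1]1CC(F)(F)F`

One class holds both reactions shown: taken from left to right as drawn, either one is a 1,3-dipolar cycloaddition of a nitrile oxide to an imine.

The single change between the two reactions is the group on C5: the hydrogen member has a hydrogen atom there, the trifluoromethyl member a trifluoromethyl group. On the left-hand side of each reaction stand two separate molecules, a nitrile oxide and an imine, and the imine is identical in both members. In the nitrile oxide, C5 is triply bonded to N9, and N9 is bonded to O2, with a formal positive charge on N9 and a formal negative charge on O2. In the imine, N4 carries a methyl group and is doubly bonded to C1, and C1 carries a trifluoroethyl group. On the right-hand side stands one molecule, with a five-membered ring of C1, O2, N9, C5 and N4 and with no formal charges. In both members, two bonds are new on the right-hand side: C5-N4 and O2-C1. None of the bonds on the left-hand side is gone. C5-N9, triple on the left, is double on the right, and N4-C1 drops to a single bond. The changed group is bonded to C5 on both sides, so it sits directly on an atom whose bonds change, next to N4 and N9, while O2 and C1 lie further off.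

Either member's reaction energy is a difference between the separate, relaxed molecules of the two sides: right-hand side less left-hand side; reaction energies are ranked with their signs, the more negative being the lower, and not ranked at 1.0 kcal/mol or less apart; the structures of reactants and products were optimised once, at B3LYP-D3(BJ)/def2-SVP, and their harmonic frequencies come from that level too; only the kind of energy changes; level and medium stay B3LYP-D3(BJ)/def2-SVP and the gas phase; free energy is meant at 298.15 K, with each molecule as an ideal gas at 1 atm; both reactions join two molecules into one; the entropy lost with the free motion of two molecules enters only the free energy, with a plus sign.

In electronic energy, -40.8 kcal/mol is computed as the reaction energy of the hydrogen member, -45.1 kcal/mol as that of the trifluoromethyl member: a difference of 4.3 kcal/mol, and the trifluoromethyl member lies lower.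

In free energy the hydrogen member shows a reaction energy of -24.1 kcal/mol, the trifluoromethyl member one of -26.2 kcal/mol: a difference of 2.1 kcal/mol, and the trifluoromethyl member lies lower.

Run the trifluoromethyl member's reaction forwards and the hydrogen member's backwards, on paper: the energy of that exchange is the trifluoromethyl member's reaction energy less the hydrogen member's.

From electronic energy to free energy, +16.7 kcal/mol is the shift of the hydrogen member's reaction energy and +18.9 kcal/mol that of the trifluoromethyl member's: the difference goes from -4.3 kcal/mol to -2.1 kcal/mol, a change of 2.2 kcal/mol.

For this class the count runs over 81 pairs, which draw on 67 reactions: 0.8 kcal/mol is the median size of a difference's change, 17.3 kcal/mol that of a reaction energy's shift; in eight pairs out of ten the change is 1.7 kcal/mol or less; 67 pairs can be ranked in electronic energy, and in free energy the ranking is unchanged in 58, reversed in none and lost, as too close, in 9; this pair was itself counted for the class.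

Looking ahead to the next pair of this class, the difference in free energy can be put equal to the one in electronic energy, a rule that is off by 1.7 kcal/mol or less eight times out of ten; the ranking is kept in 58 of 67 ranked pairs; a difference changes by 0.8 kcal/mol in the median, a reaction energy on its own shifts by 17.3 kcal/mol: at least twice as much; the 1.7 kcal/mol reflects how the differences scatter, not how accurate the harmonic treatment is.

Carried over unchanged, this pair's difference would be off by 2.2 kcal/mol, outside the 1.7 kcal/mol allowed; and the trifluoromethyl member keeps the lower reaction energy from electronic energy to free energy.

How often such an estimate holds was counted on some computed cases of the class; for further cases it may hold less often.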